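`[H]/N=C\[N:3](O)[CH2:9][O:6][CH:7]=C`

Note to self, reacting atoms as drawn: N3 carries a hydroxyl group and an imine carbon, and its third neighbour is the methylene carbon C9. The step as drawn: `[H]/N=C\[N:3](O)[CH2:9][O:6][CH:7]=C>>[O:6]=[CH2:9].[H]/N=C\[N:3](O)[CH:7]=C`. What changes in this step is this: a carbon-nitrogen bond forms, a carbon-nitrogen bond breaks, a carbon-oxygen bond breaks and a carbon-oxygen single bond becomes a double bond; the class of this step holds steps that start from one molecule, taken from two public data sets and computed anew, that share one pattern of such changes with it. Membership goes by the changing bonds and by which of them share an atom, not by what else the molecule bears; the largest member has 10 non-hydrogen atoms. The reactant is one open-chain molecule, `[H]/N=C\[N:3](O)[CH2:9][O:6][CH:7]=C`. From N3 the chain runs through C9 to the ether oxygen O6, and O6 is bonded to C7, the substituted end of a vinyl group. C9 bears two hydrogens. C7 bears one hydrogen and is double-bonded to a terminal methylene. The imine on N3 has a hydrogen on its carbon and a hydrogen on its nitrogen. Two bonds break: C9-N3 and C7-O6. C9-O6 rises to a double bond. That carbon and oxygen leave as formaldehyde, `[CH2:9]=[O:6]`. N3-C7 is the one new bond, and it gives the second product, `[H]/N=C\[N:3](O)[CH:7]=C`, where N3 bears the vinyl group directly through C7. At the saddle point the reacting atoms N3, C9, O6 and C7 form a ring of four atoms. Both barriers are electronic energies in the gas phase, counted from the minimum at the reactant end of the path, on geometries from B3LYP-D3(BJ)/def2-SVP. 67.7 kcal/mol at B3LYP/def2-SVP, 65.7 kcal/mol at B3LYP-D3(BJ)/def2-SVP: this step's barrier moves by -2.0 kcal/mol between the two. Of its class 128 steps are computed alike: for them that move has a median of -0.9 kcal/mol, and eight of ten lie between -2.0 kcal/mol and -0.4 kcal/mol: this step lies at the lower edge of that span. Here the allowance outweighs the class's median move, -0.9 kcal/mol; what carries over to a next step computed alike is the barrier at B3LYP/def2-SVP plus the class's median, with an allowance of 1.1 kcal/mol, as an estimate of the barrier at B3LYP-D3(BJ)/def2-SVP: the sum lay that near in eight of ten or more of the steps counted. This step's own barriers, 67.7 kcal/mol at B3LYP/def2-SVP and 65.7 kcal/mol at B3LYP-D3(BJ)/def2-SVP, differ by 2.0 kcal/mol; adding the median gives 66.8 kcal/mol and leaves 1.1 kcal/mol: within the allowance. This step is one of the 128 steps counted.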